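On the diene `C/[CH:9]=[CH:1]/[CH:4]=[CH2:5]`, the end carbon C9 carries a methyl group, and the other end, C5, is a methylene end with no substituent. In the aldehyde `Fc1cc(F)cc(C[CH:2]=[O:3])c1`, the carbonyl carbon C2 bears one hydrogen and a difluorobenzyl group, and its partner O3 bears nothing further.

Both ends of the diene must bond to the carbonyl group, and a ring of six atoms closes: C9, C1, C4, C5, C2 and O3. This can happen in two orientations. The paths named meta join C5 to C2 and C9 to O3, as in the endo meta path `C/[CH:9]=[CH:1]/[CH:4]=[CH2:5].Fc1cc(F)cc(C[CH:2]=[O:3])c1>>C[C@H:9]1[CH:1]=[CH:4][CH2:5][C@@H:2](Cc2cc(F)cc(F)c2)[O:3]1`. The paths named ortho join C9 to C2 and C5 to O3, as in the endo ortho path `C/[CH:9]=[CH:1]/[CH:4]=[CH2:5].Fc1cc(F)cc(C[CH:2]=[O:3])c1>>C[C@@H:9]1[CH:1]=[CH:4][CH2:5][O:3][C@@H:2]1Cc1cc(F)cc(F)c1`. Along the way, C4-C1 rises to a double bond, while C1-C9, C5-C4 and C2-O3 drop to single bonds. Each orientation comes in an endo and an exo form, and the four products differ in their drawn stereocentres: `C[C@H]1C=CC[C@@H](Cc2cc(F)cc(F)c2)O1` on the endo meta path, `C[C@@H]1C=CC[C@@H](Cc2cc(F)cc(F)c2)O1` on the exo meta path, `C[C@@H]1C=CCO[C@@H]1Cc1cc(F)cc(F)c1` on the endo ortho path and `C[C@@H]1C=CCO[C@H]1Cc1cc(F)cc(F)c1` on the exo ortho path.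

The forecaster reasoned that the methyl group on C9 would act as a weak donor and would leave the electron density richest at C5. It reasoned that C5 should pair with the electrophilic carbonyl carbon C2 and that C9 should pair with O3. The forecaster judged that the ortho paths would be electronically mismatched. It reasoned that they would have to form the new carbon-carbon bond between two substituted centres. The forecaster expected that both meta paths would lie below both ortho paths. The forecaster reasoned that contact between the aromatic ring and the diene would be stabilising, and it expected that the endo meta path would lie below the exo meta path. The forecaster reasoned that the endo ortho path would place the benzyl and methyl groups cis on neighbouring centres, and it expected that the exo ortho path would lie below the endo ortho path.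

The level is ωB97M-V/def2-TZVP//B3LYP-D3(BJ)/def2-SVP in the gas phase, the energies are given in electronic energy and a barrier is counted from the separated molecules, unless something else is named. On the ordering of the four barriers, the blind forecast that the barriers would rise in the order the endo meta path, the exo meta path, the exo ortho path and the endo ortho path does not hold: in rising order of the barrier in electronic energy above the separated molecules at ωB97M-V/def2-TZVP//B3LYP-D3(BJ)/def2-SVP in the gas phase: the endo meta path, 19.7 kcal/mol, and the exo meta path, 20.6 kcal/mol, about the same; the endo ortho path, 23.7 kcal/mol; the exo ortho path, 25.6 kcal/mol.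

The geometries at the saddle points come next; for how far the bonds have come, the bond orders are of Wiberg's kind, in the IAO basis, at B3LYP-D3(BJ)/def2-SVP. In the calculation, the endo meta structure shows lengths of 1.98 Å for C5-C2 and 2.13 Å for C9-O3 at the transition state of the endo meta path. At the transition state of the endo meta path, C5-C2 is further along than C9-O3. The two forming bonds have made 41% of their change in bond order on average at the transition state of the endo meta path. The exo meta structure has lengths of 2.02 Å for C5-C2 and 2.09 Å for C9-O3 at the transition state of the exo meta path, and the two forming bonds have made 41% of their change in bond order on average. Turning to the other orientation, the endo ortho structure has lengths of 2.05 Å for C9-C2 and 2.01 Å for C5-O3 at the transition state of the endo ortho path, and the two forming bonds have made 43% of their change in bond order on average. The exo ortho structure comes with lengths of 2.09 Å for C9-C2 and 2.00 Å for C5-O3 at the transition state of the exo ortho path, and the two forming bonds have made 43% of their change in bond order on average. Across the set, the transition state is central in all four paths. For the balance between the two forming bonds, in rising order of the synchronicity at the transition state: the endo meta path, 0.75, and the exo meta path, 0.80, about the same; the endo ortho path, 0.88, and the exo ortho path, 0.91, about the same.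

Back to the energies, and to the meta pair: the barrier in electronic energy above the separated molecules at ωB97M-V/def2-TZVP//B3LYP-D3(BJ)/def2-SVP in the gas phase of the exo meta path and that of the endo meta path lie 0.9 kcal/mol apart, which counts as about the same. The endo meta path and the exo meta path lie too close to name a winner. Set against the endo ortho path, the barrier in electronic energy above the separated molecules at ωB97M-V/def2-TZVP//B3LYP-D3(BJ)/def2-SVP in the gas phase of the endo meta path lies 4.0 kcal/mol below that of the endo ortho path. Set against the exo ortho path, the barrier in electronic energy above the separated molecules at ωB97M-V/def2-TZVP//B3LYP-D3(BJ)/def2-SVP in the gas phase of the endo meta path lies 5.9 kcal/mol below that of the exo ortho path.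

For the four closed rings, in rising order of the reaction energy in electronic energy between the separate, relaxed molecules of the two sides at ωB97M-V/def2-TZVP//B3LYP-D3(BJ)/def2-SVP in the gas phase: the endo meta path, -30.5 kcal/mol, and the exo meta path, -29.8 kcal/mol, about the same; the exo ortho path, -27.9 kcal/mol, and the endo ortho path, -27.5 kcal/mol, about the same. Does the reaction energy go along with the barrier here? Among the four paths, in every pair that differs in both, the lower barrier in electronic energy above the separated molecules at ωB97M-V/def2-TZVP//B3LYP-D3(BJ)/def2-SVP in the gas phase goes with the lower reaction energy between the separate, relaxed molecules of the two sides; in one further pair the barrier differs though the reaction energy does not.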